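Start with the two reactions as drawn: `[CH2:7]=[O+:6][O-:8].C[C:3](C)=[CH:9]C=O>>C[C:3]1(C)[O:8][O:6][CH2:7][C@@H:9]1C=O` and `[CH2:7]=[O+:6][O-:8].CC(=O)OC[CH:9]=[C:3](C)C>>CC(=O)OC[C@@H:9]1[CH2:7][O:6][O:8][C:3]1(C)C`. Both use the same three-atom partner, `[CH2:7]=[O+:6][O-:8]`. In each alkene, C3 carries two methyl groups, while C9 carries one hydrogen and the group that varies. The formyl group sits directly on C9. The acetoxymethyl group reaches C9 through its methylene. C7-C9 forms and O8-C3 forms in both reactions. The varied group therefore stands on an atom that takes a new bond.

From the structures, the forecaster reasoned that the acetoxymethyl group would be insulated from the double bond by its methylene and would act as an ordinary alkyl-type group. The forecaster argued that the conjugated formyl group should lower the empty orbital of the alkene and make C3 the electron-poor end. The forecaster thought that O8 would approach that same end and that this would strengthen the main orbital interaction. The forecaster judged that the conjugation lost along the way would cost something. The forecaster concluded that the activation would outweigh that loss; it expected the formyl member to have the lower barrier and guessed a size for the gap.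

Barriers are counted from the separated molecules; unless something else is named they are given in electronic energy, in the gas phase, at ωB97M-V/def2-TZVP//B3LYP-D3(BJ)/def2-SVP. Turning to the order of the two members, the blind forecast that the formyl member would have the lower barrier holds: the barrier in electronic energy above the separated molecules at ωB97M-V/def2-TZVP//B3LYP-D3(BJ)/def2-SVP in the gas phase for the acetoxymethyl member, -5.0 kcal/mol, is higher than that for the formyl member, -6.9 kcal/mol. The blind forecast of 2.0 kcal/mol for the gap by which the formyl member would lie below the other, both barriers taken in electronic energy above the separated molecules at ωB97M-V/def2-TZVP//B3LYP-D3(BJ)/def2-SVP in the gas phase, came out 0.1 kcal/mol too large, which counts as a hit. In the calculation, the barrier in electronic energy above the separated molecules at ωB97M-V/def2-TZVP//B3LYP-D3(BJ)/def2-SVP in the gas phase of the acetoxymethyl member lies 1.9 kcal/mol above that of the formyl member.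

Now the two transition states. Charges are IAO charges and bond orders are Wiberg bond orders in the IAO basis, at B3LYP-D3(BJ)/def2-SVP. The transition state is early in both members. Starting with the two new bonds, at the transition state of the formyl member, O8-C3 and C7-C9 are about equally far along.

How evenly do the new bonds change in each member? The synchronicity at the transition state of the formyl member, 0.96, is larger than that at the transition state of the acetoxymethyl member, 0.83. The two members are about the same in the mean share of their change in bond order that the two forming bonds have made and the charge on C7, all at the transition state.

Then the charges on the alkene, beginning with the carbon that bears the varied group. At C9, the charge on C9 at the transition state of the acetoxymethyl member, -0.20 e, is more positive than that at the transition state of the formyl member, -0.24 e. At C3, the charge on C3 at the transition state of the formyl member, 0.14 e, is more positive than that at the transition state of the acetoxymethyl member, 0.11 e. On the oxygen that joins C3, the charge on O8 at the transition state of the formyl member, -0.41 e, is more positive than that at the transition state of the acetoxymethyl member, -0.44 e.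

At the end of the step, the reaction energy in electronic energy between the separate, relaxed molecules of the two sides at ωB97M-V/def2-TZVP//B3LYP-D3(BJ)/def2-SVP in the gas phase for the formyl member, -69.8 kcal/mol, is higher than that for the acetoxymethyl member, -73.1 kcal/mol. One further pair of barriers closes the comparison: the barrier in electronic energy above the separated molecules at B3LYP-D3(BJ)/def2-SVP in the gas phase for the formyl member, -8.3 kcal/mol, and that for the acetoxymethyl member, -9.0 kcal/mol, are about the same.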